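Where between reactant and product does the saddle point of this step lie?

The step as drawn is `CO[C:8](=[O:7])[CH-:9][N+:1]#[C:6]c1ccc(C)cc1>>CO[c:8]1[o:7][c:6](-c2ccc(C)cc2)[n:1][cH:9]1`. As drawn, from left to right, this step is a ring closure of a C-acyl nitrile ylide to an oxazole.

What do the drawn structures demand? On the left, C9 bears the formal negative charge and N1 the formal positive charge. N1 is triply bonded to C6, and C6 carries the para-methylphenyl ring. C9 is also joined to C8, the carbon of the ester group, and C8 holds both the doubly bonded O7 and the methoxy group. The product is a five-membered ring. It contains one new bond, C6-O7, and no bond is drawn as breaking. The rest of the change lies in the drawn bond orders: C6-N1 is triple on the left and double on the right, C8-O7 drops to a single bond, and C9-C8 rises to a double bond. The methoxy group stays on C8, and the para-methylphenyl ring stays on C6.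

How close have the two ring-closing atoms come at the saddle point? The optimised structure has C6-O7 measuring 2.26 Å at the transition state. The closed ring has C6-O7 measuring 1.38 Å at the product end of the path.

How much of the new bond exists at that point, and what has happened around it? Here, charges are IAO charges and bond orders are Wiberg bond orders in the IAO basis, at B3LYP-D3(BJ)/def2-SVP. The saddle point carries C6-O7 with a bond order of 0.22 at the transition state. C6-O7 has made 18% of its change in bond order. Among the neighbouring bonds, the same structure has C9-C8 with a bond order of 1.21, C6-N1 with a bond order of 2.12 and C8-O7 with a bond order of 1.52.

Which end of the new bond changes its charge on the way there? The reactant holds C6 with a charge of 0.04 e at the reactant end of the path and O7 with a charge of -0.49 e. The saddle point holds C6 with a charge of 0.23 e at the transition state and O7 with a charge of -0.51 e.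

Where, then, does the saddle point stand on the path? This is an early transition state, and the path runs in one stage.

How high is the climb to it? For the energies, unless the sentence names something else, read every energy as enthalpy at ωB97M-V/def2-TZVP on geometries from B3LYP-D3(BJ)/def2-SVP in the gas phase and every barrier as measured from the minimum at the reactant end of the path. The calculation gives this step a 5.7 kcal/mol barrier at ωB97M-V/def2-TZVP//B3LYP-D3(BJ)/def2-SVP in the gas phase, in enthalpy, above the minimum at the reactant end of the path.

What does a continuum surrounding do to that climb? Going from the gas phase to the SMD (solvation model based on density) continuum model of toluene at B3LYP-D3(BJ)/def2-SVP, in electronic energy, raises the barrier, counted from the minimum at the reactant end of the path, by 1.7 kcal/mol. For the other solvent, going from the gas phase to the SMD (solvation model based on density) continuum model of acetonitrile at B3LYP-D3(BJ)/def2-SVP, in electronic energy, raises the barrier, counted from the minimum at the reactant end of the path, by 2.1 kcal/mol.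

Where does the step end, once the ring has closed? The path from the open reactant to the ring arrives at a -27.8 kcal/mol reaction energy at ωB97M-V/def2-TZVP//B3LYP-D3(BJ)/def2-SVP in the gas phase, in enthalpy, between the minima at the two ends of the path.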